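The ether `C[C:8](=[CH2:5])[O:1][CH2:9]/[CH:3]=[CH:4]/c1cccc(Cl)c1` carries a methyl group on C8, the carbon that bears O1 and is double-bonded to the methylene end C5. On the other side of O1 stands the methylene C9, joined to C3. C3 is double-bonded to C4, and C4 carries a phenyl ring with a chlorine at a meta position. The double bond between C3 and C4 is drawn trans. The oxygen thus links a vinyl unit and an allyl unit, the arrangement of a Claisen rearrangement, drawn here as `C[C:8](=[CH2:5])[O:1][CH2:9]/[CH:3]=[CH:4]/c1cccc(Cl)c1>>C[C:8]([CH2:5][C@@H:4](c1cccc(Cl)c1)[CH:3]=[CH2:9])=[O:1]`. In the product `C[C:8]([CH2:5][C@@H:4](c1cccc(Cl)c1)[CH:3]=[CH2:9])=[O:1]`, C8 is a carbonyl carbon bearing O1 and the methyl group, C5 is a methylene joining C8 to C4, and C4 carries the aryl ring and a vinyl group made of C3 and C9.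

Comparing the two drawings gives the changes. C5-C4 forms and O1-C9 breaks. C8-O1 rises to a double bond, and so does C9-C3. C5-C8 drops to a single bond, and so does C3-C4. The atoms O1, C9, C3, C4, C5 and C8 make up the ring of six atoms in which this happens.

Two rival paths lead from this ether to this product, and both change the same bonds. They differ in the shape of the saddle point, as the chair path and the boat path. At the saddle point, the six atoms of the ring lie roughly as in the chair form of cyclohexane on the one path and roughly as in its boat form on the other.

The forecaster reasoned that the chair would stack the two fragments in a staggered way and that the partially bonded atoms would avoid eclipsing. The forecaster thought that the aryl group on C4 would sit pseudo-equatorial in the chair at no penalty. The forecaster argued that the boat would force C3 and C8 into an eclipsed relation. It reasoned that nothing in the open-chain reactant would force a boat. The forecaster expected that the chair path would have the lower barrier. The forecaster expected that the margin would be the usual one for an open-chain ether with one terminal substituent. It thought that an aryl-methyl contact in the boat might enlarge that margin.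

The level is ωB97M-V/def2-TZVP//B3LYP-D3(BJ)/def2-SVP in the gas phase, the energies are given in electronic energy and a barrier is counted from the reactant at its lowest located minimum, unless something else is named. On the two barriers, the blind forecast that the chair path would have the lower barrier holds: the barrier in electronic energy above the reactant at its lowest located minimum at ωB97M-V/def2-TZVP//B3LYP-D3(BJ)/def2-SVP in the gas phase on the boat path, 35.7 kcal/mol, is higher than that on the chair path, 32.7 kcal/mol. The size of the separation comes next: the blind forecast of 5.0 kcal/mol for the gap by which the chair path would lie below the other, both barriers taken in electronic energy above the reactant at its lowest located minimum at ωB97M-V/def2-TZVP//B3LYP-D3(BJ)/def2-SVP in the gas phase, came out 2.0 kcal/mol too large, which counts as a hit.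

In the calculation, the barrier in electronic energy above the reactant at its lowest located minimum at ωB97M-V/def2-TZVP//B3LYP-D3(BJ)/def2-SVP in the gas phase of the boat path lies 3.0 kcal/mol above that of the chair path, and the chair path is favoured over the boat path, of the paths computed. Both paths end at the same structure, and for their energies the reaction energy in electronic energy between the reactant and the product, each at its lowest located minimum at ωB97M-V/def2-TZVP//B3LYP-D3(BJ)/def2-SVP in the gas phase on the chair path, -17.4 kcal/mol, and that on the boat path, -17.4 kcal/mol, are about the same.

What do the two saddle points look like from the side of the bonds? For this question, by bond order is meant the Wiberg bond order in the IAO basis, by charge the IAO charge, at B3LYP-D3(BJ)/def2-SVP. Where on the path do the two saddle points stand? The transition state is central in both paths. Which of the two drawn changes has moved further at each of them? At the chair transition state, O1-C9 is further along than C5-C4, and at the boat transition state, O1-C9 is further along than C5-C4. Set side by side, the two paths are about the same in the mean share of their change in bond order that the two forming and breaking bonds have made, the charge on C5, the charge on O1, the charge on C9 and the charge on C4, all at the transition state. One quantity does separate the two structures: the synchronicity at the boat transition state, 0.62, is smaller than that at the chair transition state, 0.69. A final look goes to the energies at the level of the geometries themselves: the barrier in electronic energy above the reactant at its lowest located minimum at B3LYP-D3(BJ)/def2-SVP in the gas phase on the chair path, 27.5 kcal/mol, is lower than that on the boat path, 29.5 kcal/mol.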